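`CO/[CH:3]=[CH:9]\[CH:4]=[CH2:6].N#C[C:2]#[CH:7]`

Same in both reactions: the partner `[CH:7]#[C:2]C#N`, the diene chain C3, C9, C4, C6, and the way the two join. C6 is the methylene end of the chain, C7 is the alkyne carbon with the hydrogen, and C2 is the alkyne carbon with the cyano group. C6-C7 forms at one end of the chain and C3-C2 forms at the other, closing a six-membered ring. Inside that ring, C6-C4 and C9-C3 drop to single bonds, C4-C9 rises to a double bond and C7-C2 drops to a double bond.

What differs is one group on C3: methoxy in `[CH2:6]=[CH:4]/[CH:9]=[CH:3]\OC`, chloro in `[CH2:6]=[CH:4]/[CH:9]=[CH:3]\Cl`. C3 is an atom of the new C3-C2 bond. The change therefore sits directly on a reacting atom, at one end of the chain.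

What does this swap do to the barrier? What happens at C3-C2, the bond at the changed atom, and what happens at C6-C7, at the opposite end? Where does each reaction end up?

Energies first: energies are given in electronic energy at ωB97M-V/def2-TZVP//B3LYP-D3(BJ)/def2-SVP in the gas phase, unless something else is named, and a barrier is counted from the separated molecules. With the group on C3 swapped, going from the methoxy member to the chloro member raises the barrier in electronic energy above the separated molecules at ωB97M-V/def2-TZVP//B3LYP-D3(BJ)/def2-SVP in the gas phase by 6.5 kcal/mol, from 19.5 kcal/mol to 26.0 kcal/mol.

Now the two saddle points, bond by bond. For what follows, the bond orders are of Wiberg's kind, in the IAO basis, at B3LYP-D3(BJ)/def2-SVP. The group stands on C3. The bond to ask about is C3-C2, set against C6-C7. Which of the two new bonds has come further? C6-C7 is further along than C3-C2 at the transition state of the methoxy member, and C6-C7 is further along than C3-C2 at the transition state of the chloro member. And the share of the change made by each bond? The two members are about the same in the mean share of their change in bond order that the two forming bonds have made, the share of its change in bond order that C6-C7 has made and the share of its change in bond order that C3-C2 has made, all at the transition state. Where on the path do the saddle points sit? The transition state is early in both members.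

How evenly do the two new bonds change? The synchronicity at the transition state of the chloro member, 0.64, is larger than that at the transition state of the methoxy member, 0.53.

Where does each step end? The reaction energy in electronic energy between the separate, relaxed molecules of the two sides at ωB97M-V/def2-TZVP//B3LYP-D3(BJ)/def2-SVP in the gas phase for the methoxy member, -63.6 kcal/mol, is higher than that for the chloro member, -66.4 kcal/mol.

Back to the pair of barriers to close: the barrier in electronic energy above the separated molecules at B3LYP-D3(BJ)/def2-SVP in the gas phase for the methoxy member, 11.8 kcal/mol, is lower than that for the chloro member, 18.7 kcal/mol.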